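In `NC1(N)[CH2:6][CH:7]1[OH:5]` a three-membered ring holds an unlabelled carbon bearing two amino groups, the methylene carbon C6, and the carbon C7, which bears one hydrogen and the hydroxyl group made up of O5 and H5. The unlabelled carbon is bonded to both C6 and C7, and the two amino groups therefore stand next to both of these reacting ring carbons. Ethene, `[CH2:3]=[CH2:4]`, carries hydrogens alone on C3 and C4. The step as drawn is `NC1(N)[CH2:6][CH:7]1[OH:5].[CH2:3]=[CH2:4]>>NC(N)([CH2:6][CH2:4][CH3:3])[CH:7]=[O:5]`. By its class are meant the steps of two public data sets, computed anew, that share its pattern of bonds formed, broken and changed in order between the same elements.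

The three-membered ring opens at C6-C7: this bond between the methylene carbon and the hydroxyl-bearing carbon breaks, and the bonds from the unlabelled carbon to C6 and to C7 stay in place. C6 gains a new bond to C4, one end of the ethene, in C6-C4. The other end, C3, takes H5 in the new bond C3-H5, and O5-H5 breaks. C7-O5 rises to a double bond, and C4-C3 drops to a single bond. At the saddle point the reacting atoms C3, C4, C6, C7, O5 and H5 form a ring of six atoms. The product, `[CH3:3][CH2:4][CH2:6]C(N)(N)[CH:7]=[O:5]`, has no ring: C7 now bears one hydrogen and the double bond to O5, an aldehyde group on the carbon with the two amino groups, and that carbon also bears the chain of C6, C4 and C3, whose end C3 is a methyl group holding the former H5.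

The geometries come from B3LYP-D3(BJ)/def2-SVP; the barriers, electronic energies in the gas phase, count from the separated molecules. This step's barrier reads 45.0 kcal/mol at M06-2X/def2-TZVP and 44.5 kcal/mol at ωB97M-V/def2-TZVP, a move by -0.5 kcal/mol. The class's own record, 68 steps computed alike: a median move of -0.3 kcal/mol, eight of ten from -1.1 kcal/mol to +1.4 kcal/mol: this step lies inside that span. The class's median move, -0.3 kcal/mol, is small: what counts on a next step of this class computed alike is the allowance: the barrier at M06-2X/def2-TZVP with the median added came within 1.7 kcal/mol of the barrier at ωB97M-V/def2-TZVP in eight of ten or more of these steps. On this step itself 45.0 kcal/mol with the median added gives 44.7 kcal/mol, 0.2 kcal/mol from the 44.5 kcal/mol at ωB97M-V/def2-TZVP: within that allowance; with nothing added the two barriers lie 0.5 kcal/mol apart; this step is itself among the 68 steps counted.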